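The bonds to be made and broken stand in the reaction as drawn, `C/[N+:5]([CH2-:2])=[CH:6]/C.C1CC1[C:3]#[CH:4]>>C[N:5]1[CH2:2][C:3](C2CC2)=[CH:4][C@H:6]1C`. As drawn, from left to right, this step is a 1,3-dipolar cycloaddition of an azomethine ylide to an alkyne. Two bonds form: C6-C4 links the ylide carbon that carries a methyl group to the terminal alkyne carbon, and C2-C3 links the methylene end of the ylide to the alkyne carbon that carries the cyclopropyl group. No pair of atoms bonded on the reactant side is parted on the product side; C6-N5 drops to a single bond, and C4-C3 drops to a double bond. Two molecules stand on the reactant side. The azomethine ylide `[CH2-:2]/[N+:5](C)=[CH:6]\C` is neutral overall, with a formal positive charge on N5 and a formal negative charge on C2, and N5 carries a methyl group. It is drawn with a defined geometry at the double bond between C6 and N5. The alkyne `[CH:4]#[C:3]C1CC1` is terminal, with a hydrogen on C4. One molecule stands on the product side: `C[C@@H:6]1[CH:4]=[C:3](C2CC2)[CH2:2][N:5]1C`, which has a five-membered ring closed by the two new bonds. Both formal charges are gone in this structure. C6 is a stereocentre there, drawn in one configuration, with a hydrogen and a methyl group as its substituents outside the ring. Everything here is at B3LYP-D3(BJ)/def2-SVP in the gas phase, the geometries and harmonic frequencies too; both reaction energies are taken between the separate, relaxed molecules of the two sides, the reactant side's energy being taken off the product side's; throughout this class two molecules become one. A correction of +5.5 kcal/mol leads from this step's reaction energy of -83.0 kcal/mol in electronic energy to -77.5 kcal/mol with zero-point energy. Zero-point energy is what vibrations hold even at absolute zero; one molecule made from two has more vibrations than the two had together. Class aside, over 22,029 computed steps in which two molecules become one, none larger than 28 non-hydrogen atoms, +4.5 kcal/mol is the median correction, and from +3.4 kcal/mol to +5.6 kcal/mol lie four in five; so a step of no known class is estimated by its electronic reaction energy plus 4.5 kcal/mol, with 1.1 kcal/mol as the margin. That count is mostly of cycloadditions, though, and a whole class of any kind can lie outside its margin. Set apart as this class, 482 counted steps show a median correction of +4.8 kcal/mol, with +4.2 kcal/mol to +5.8 kcal/mol for four in five; the step told here stands inside that range. The reaction energy with zero-point energy of a further step of this class is estimated by its electronic reaction energy plus 4.8 kcal/mol, the margin being 1.0 kcal/mol (how far that range reaches from its median); a margin here is on the correction alone, not on the reaction energy's own accuracy. The coarser rule, worked on this step, gives -78.5 kcal/mol where the calculation has -77.5 kcal/mol: 1.0 kcal/mol apart, inside the coarser rule's margin of 1.1 kcal/mol. Worked with the class's median, -83.0 kcal/mol plus 4.8 kcal/mol comes to -78.2 kcal/mol, 0.7 kcal/mol from the computed -77.5 kcal/mol, inside the class's margin of 1.0 kcal/mol; here the class's rule comes nearer.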